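How far can the median of a class stand in for one reaction that belongs to it? Before a number is of use, the case itself has to be read from its structures.

The two reactants are `C[C:1](O)=[O:8]` and `N/[CH:5]=[CH:6]\N`, and the product is `C[C:1]1(O)[O:8][CH:6](N)[CH:5]1N`. In the acid, C1 carries a methyl group and a hydroxyl group and is doubly bonded to O8. In the other reactant, C5 and C6 are joined by a double bond, and both carbons carry an amino group. In the product the four labelled atoms make a ring of four, so two bonds form. C1-C5 forms. O8-C6 forms. C6-C5 drops to a single bond, and C1-O8 drops to a single bond as well.

To which set of reactions does this one belong, and over how many of them is the counting done?

What makes these reactions one class: C1-C5 and O8-C6 form, and C6-C5 and C1-O8 change their bond order; two reactant molecules; the RGD1 data set, computed anew at B3LYP-D3(BJ)/def2-SVP. Nothing else is shared by rule. The numbers of the class are counted over 40 of the reactions of this class from the RGD1 data set that we have computed anew, each with a path of our own that joins its two ends.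

What convention do the energies follow? Here what follows is electronic energy at ωB97M-V/def2-TZVP on geometries from B3LYP-D3(BJ)/def2-SVP in the gas phase wherever nothing else is named, with each barrier counted from the complex of the two partners. What, then, is the middle value of the set? The count over those reactions yields a median barrier of the class of 58.0 kcal/mol in electronic energy above the complex of the two partners. That number is the anchor, a median and nothing beyond that.

What does the card say when this reaction itself is withheld from the count? In that test, the class card's estimate of 58.7 kcal/mol for the barrier in electronic energy above the complex of the two partners at ωB97M-V/def2-TZVP//B3LYP-D3(BJ)/def2-SVP in the gas phase, made without this reaction, came out 16.0 kcal/mol too high. How good is such a procedure across the set? The same leave-out test returns a mean absolute error of 12.3 kcal/mol for the card's own estimate of the barrier in electronic energy (the median of the other members), each member left out in turn.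

What did the calculation on this reaction itself find? For the climb to the saddle point it gives a barrier of 42.7 kcal/mol in electronic energy above the complex of the two partners at ωB97M-V/def2-TZVP//B3LYP-D3(BJ)/def2-SVP in the gas phase. And where does the product end of the path lie? The computed path ends with a reaction energy of 9.8 kcal/mol in electronic energy between the minima at the two ends of the path at ωB97M-V/def2-TZVP//B3LYP-D3(BJ)/def2-SVP in the gas phase.

Energies are one thing to carry over from a class; can lengths be carried over too? For the carbon-carbon bond, the saddle points of the set show a median C1-C5 length of 1.84 Å at the transition states of the class, between a 10th-percentile C1-C5 length of 1.68 Å and a 90th-percentile C1-C5 length of 2.07 Å. For the carbon-oxygen bond they show a median O8-C6 length of 2.13 Å and a 90th-percentile O8-C6 length of 2.36 Å.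

What do these give when applied to the present case? For one bond, the class card's estimate of 1.85 Å for C1-C5 at the transition state, made without this reaction, came out 0.17 Å too long. For the other, the class card's estimate of 2.12 Å for O8-C6 at the transition state, made without this reaction, came out 0.22 Å too short. The optimised saddle point, whose reacting atoms form a ring of four atoms, has C1-C5 at 1.68 Å and O8-C6 at 2.34 Å at the transition state.

Where on the path does this point lie? By the calculation, the saddle point is central. Which of the two new bonds has come further there? To speak of that, a measure is needed: the bond orders are of Wiberg's kind, in the IAO basis, at B3LYP-D3(BJ)/def2-SVP. By that measure, at the transition state, C1-C5 is further along than O8-C6.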